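The forecaster could see the structures, the bonds that change, the level and the medium, and it could see no number of the calculation. The step before it was `C[SiH:8](C)[CH2:7][C:4](C1CC1)=[O:5]>>C[SiH:8](C)[O:5][C:4](C1CC1)=[CH2:7]`. As drawn, from left to right, this step is a 1,3-shift of a silyl group from carbon to oxygen. On the left, Si8 carries two methyl groups and a hydrogen and is bonded to the methylene carbon C7. C7 is bonded to the carbonyl carbon C4, which also bears a cyclopropyl ring and the oxygen O5. On the right, Si8-O5 forms and Si8-C7 breaks, while C4-O5 drops to a single bond and C7-C4 rises to a double bond.

What has to be known, then, about the passage of silicon from carbon to oxygen? The forecaster pictured silicon bridging the carbon it leaves and the oxygen it approaches. It reasoned that silicon should tolerate an expanded coordination sphere. It thought such a bridge should cost less than it would for a migrating carbon group. The forecaster argued that the migrating silicon would meet poor orbital alignment, and it concluded that this should set the height of the barrier. At the transition state the forecaster expected a silicon-oxygen bond already developed but long compared with the product. It expected the silicon-carbon bond to be stretched beyond its reactant value. It concluded that both bond changes should stand near their midpoint and that the transition state should be central.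

Each of those claims needs a number of its own. Does anything lie between the two ends of the path? The path has a single stage. The saddle point carries a single imaginary frequency of 429i cm-1. Of the stretching of the two forming and breaking bonds in the imaginary mode, Si8-C7 makes up 71%.

What distance separates silicon from the carbon it leaves? The optimised structure begins with an Si8-C7 distance of 1.91 Å at the reactant end of the path and comes to an Si8-C7 distance of 2.26 Å at the transition state. The forecast of 2.25 Å for Si8-C7 is 0.01 Å shorter than the calculated value and counts as a hit.

And on the oxygen side? The path ends with an Si8-O5 distance of 1.69 Å at the product end of the path, and the saddle point has an Si8-O5 distance of 1.96 Å at the transition state. On this distance, the forecast of 1.95 Å for Si8-O5 is 0.01 Å shorter than the calculated value and counts as a hit.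

Distances say nothing yet of cost, and the question of energy needs its terms fixed. Here the level is ωB97M-V/def2-TZVP//B3LYP-D3(BJ)/def2-SVP in the gas phase and the energies are given in electronic energy, unless something else is named; a barrier is counted from the minimum at the reactant end of the path. The step as a whole comes with a -7.1 kcal/mol reaction energy in electronic energy between the minima at the two ends of the path at ωB97M-V/def2-TZVP//B3LYP-D3(BJ)/def2-SVP in the gas phase. For the crossing itself, the calculation gives a barrier in electronic energy above the minimum at the reactant end of the path at ωB97M-V/def2-TZVP//B3LYP-D3(BJ)/def2-SVP in the gas phase that comes to 29.2 kcal/mol. The blind forecast of 33.0 kcal/mol for the barrier in electronic energy above the minimum at the reactant end of the path at ωB97M-V/def2-TZVP//B3LYP-D3(BJ)/def2-SVP in the gas phase lies 3.8 kcal/mol over the calculated value.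

That leaves the look of the transition state, and a length alone cannot answer for it. A measure of bonding is needed, and bond orders are Wiberg bond orders in the IAO basis and charges are IAO charges, at B3LYP-D3(BJ)/def2-SVP. The saddle point has Si8-O5 with a bond order of 0.43 at the transition state and Si8-C7 with a bond order of 0.40. Within the carbon-oxygen frame stand C7-C4 with a bond order of 1.34 and C4-O5 with a bond order of 1.35.

What happens to the charges on the migrating atom and its new partner? The calculation assigns Si8 with a charge of 0.97 e at the reactant end of the path and Si8 with a charge of 1.05 e at the transition state. For the oxygen the pair is O5 with a charge of -0.44 e at the reactant end of the path and O5 with a charge of -0.51 e at the transition state.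

Where do the two main bonds stand on their way from one end to the other? Si8-O5 stands at 56% of its change in bond order, and Si8-C7 stands at 53% of its change in bond order. On average the two forming and breaking bonds stand at 54% of their change in bond order, and the structure has a synchronicity of 0.97 at the transition state. The blind forecast that the transition state would be central holds: this is a central transition state.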